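`C[CH2:2][CH2:6][C:7](=O)CN`

Four atoms make up the ring at the saddle point: C2, H2, C7 and C6. What has to be known about them is read off the structures. The starting molecule is `C[CH2:2][CH2:6][C:7](=O)CN`, a chain in which the carbonyl carbon C7 is bonded to the methylene carbon C6, and C6 in turn to C2, the carbon that carries H2. The products are `NC[CH:7]=O` and `C[CH:2]=[CH2:6]`. In the aldehyde, the former H2 sits on C7; in the alkene, C2 and C6 are joined by a double bond. The list of changes can then be written down. C7-H2 forms. C2-H2 breaks. C6-C7 breaks. C6-C2 rises to a double bond. One hydrogen crosses the ring from one carbon to the carbon opposite, and the chain comes apart into two molecules in the same step.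

So much for the drawing. How high is the saddle point for such a step, and how much does the answer depend on the level at which one asks? Before any energy is quoted, the convention must be fixed: energies are given in electronic energy at B3LYP-D3(BJ)/def2-SVP in the gas phase, unless something else is named, and a barrier is counted from the minimum at the reactant end of the path. The saddle point and the minima on both sides of it were optimised at B3LYP-D3(BJ)/def2-SVP; every other level enters as a single point on those geometries.

What does the geometry's own level say about the climb? The optimised structures yield a barrier of 74.9 kcal/mol in electronic energy above the minimum at the reactant end of the path at B3LYP-D3(BJ)/def2-SVP in the gas phase. And where does the path end? The calculation finds a reaction energy in electronic energy between the minima at the two ends of the path at B3LYP-D3(BJ)/def2-SVP in the gas phase that comes to 26.0 kcal/mol.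

Which level is to be asked next? A single point on the same structures shows a barrier of 75.1 kcal/mol in electronic energy above the minimum at the reactant end of the path at B3LYP/def2-SVP//B3LYP-D3(BJ)/def2-SVP in the gas phase. As for the difference, at B3LYP-D3(BJ)/def2-SVP, in electronic energy, the D3(BJ) dispersion term moves the barrier, counted from the minimum at the reactant end of the path, by 0.2 kcal/mol, which counts as about the same.

Now a different level altogether. What comes out of a single point there? Computed in that way, the step has a barrier of 76.0 kcal/mol in electronic energy above the minimum at the reactant end of the path at M06-2X/def2-TZVP//B3LYP-D3(BJ)/def2-SVP in the gas phase. Held beside the starting value, set against B3LYP-D3(BJ)/def2-SVP, M06-2X/def2-TZVP//B3LYP-D3(BJ)/def2-SVP raises the barrier, counted from the minimum at the reactant end of the path, by 1.1 kcal/mol, both in electronic energy in the gas phase. The two ends of the path are then separated by a reaction energy in electronic energy between the minima at the two ends of the path at M06-2X/def2-TZVP//B3LYP-D3(BJ)/def2-SVP in the gas phase that comes to 26.2 kcal/mol.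

One level remains to be asked. For the reaction energy it returns a reaction energy in electronic energy between the minima at the two ends of the path at ωB97M-V/def2-TZVP//B3LYP-D3(BJ)/def2-SVP in the gas phase that comes to 26.3 kcal/mol. For the climb to the four-membered ring of reacting atoms it returns a barrier of 76.4 kcal/mol in electronic energy above the minimum at the reactant end of the path at ωB97M-V/def2-TZVP//B3LYP-D3(BJ)/def2-SVP in the gas phase. In the comparison that closes the round, set against B3LYP-D3(BJ)/def2-SVP, ωB97M-V/def2-TZVP//B3LYP-D3(BJ)/def2-SVP raises the barrier, counted from the minimum at the reactant end of the path, by 1.5 kcal/mol, both in electronic energy in the gas phase.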